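`COC(=O)Oc1cccc([C:2]#[N+:6][S-:3])c1.Cl[C:7]#[CH:8]`

On the reacting atoms as drawn: a benzene ring sits directly on C2, chlorine sits on C7, hydrogen sits on C8, and S3 is the bare end of its chain, bonded to N6 and to nothing else. The whole step is `COC(=O)Oc1cccc([C:2]#[N+:6][S-:3])c1.Cl[C:7]#[CH:8]>>COC(=O)Oc1cccc(-[c:2]2[n:6][s:3][cH:8][c:7]2Cl)c1`. The step drawn here, read from left to right, is a 1,3-dipolar cycloaddition of a nitrile sulfide to an alkyne.

Now each molecule. `COC(=O)Oc1cccc([C:2]#[N+:6][S-:3])c1` ends in a three-atom chain of C2, N6 and S3: C2 is triple-bonded to N6, N6 carries a formal plus charge and S3 a formal minus charge. The benzene ring also carries a methyl carbonate group, meta to the chain, and no bond in that group changes. `Cl[C:7]#[CH:8]` is chloroacetylene, a two-carbon alkyne with a C7-C8 triple bond: C7 is the chlorine end and C8 the hydrogen end.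

Two bonds form, and no bond breaks as drawn. C2-C7 joins the carbon end of the chain to the chlorine-bearing alkyne carbon. S3-C8 joins the sulfur end of the chain to the hydrogen-bearing alkyne carbon. The other pairing, S3 with C7, is absent from this step. C2-N6 is a triple bond on the left of the arrow and a ring bond on the right, and the same goes for C7-C8.

The product `COC(=O)Oc1cccc(-[c:2]2[n:6][s:3][cH:8][c:7]2Cl)c1` holds a new five-membered ring with one nitrogen, one sulfur and three carbons. C2 now bears the benzene ring, C7 the chlorine and C8 the hydrogen, and the nitrogen-sulfur link of the old chain lies inside the new ring.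

Both barriers are electronic energies in the gas phase, counted from the separated molecules, on geometries from B3LYP-D3(BJ)/def2-SVP. -2.3 kcal/mol: by so much this step's barrier moves from M06-2X/def2-TZVP, 14.0 kcal/mol, to ωB97M-V/def2-TZVP, 11.7 kcal/mol. Of its class 298 steps are computed alike: for them that move has a median of -1.8 kcal/mol, and eight of ten lie between -2.5 kcal/mol and -1.2 kcal/mol: this step lies inside that span. In eight of ten or more of these steps the class's median, added to the barrier at M06-2X/def2-TZVP, gave the barrier at ωB97M-V/def2-TZVP to within 0.7 kcal/mol: on a next step of the class computed alike allow for that much. This step's own sum, 12.2 kcal/mol, misses its barrier at ωB97M-V/def2-TZVP by 0.5 kcal/mol: within the allowance.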